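A methoxy group on one alkene carbon and an ether chain on its neighbour: that is what stands at the reacting atoms of `CO/[CH:3]=[CH:4]/COC/[CH:2]=[CH:6]/[CH:5]=[CH2:1]>>CO[C@@H:3]1[CH2:1][CH:5]=[CH:6][C@@H:2]2COC[C@H:4]21`. The step drawn here, read from left to right, is an intramolecular Diels-Alder reaction.

One molecule carries both reacting parts. From the methoxy end of the reactant, the methoxy group sits on C3, and C3 is double-bonded to C4. C4 carries a methylene group, which is bonded to the ether oxygen, and another methylene group joins that oxygen to C2. The diene runs C2, C6, C5, C1, with double bonds at C6-C2 and C1-C5 and a single bond at C5-C6. C1 is a bare methylene end, C2 carries the chain, and C5 and C6 each bear one hydrogen and no substituent. On the alkene partner, C3 bears the methoxy group and C4 the chain. Three atoms, methylene, oxygen, methylene, link C4 to C2.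

Two bonds form: C1-C3 and C2-C4. C1-C3 joins the methylene end of the diene to the carbon with the methoxy group, and C2-C4 joins the two carbons that carry the chain. In the same step C3-C4, C1-C5 and C6-C2 each drop to a single bond, and C5-C6 rises to a double bond.

The product has two new rings sharing the C2-C4 bond: a six-membered carbocycle and a five-membered ring with one oxygen, built from C2, C4 and the chain. C1 is now a ring methylene, C3 keeps its methoxy group, and C2, C3 and C4 are stereocentres as drawn.

Both barriers are electronic energies in the gas phase, counted from the reactant at its lowest located minimum, on geometries from B3LYP-D3(BJ)/def2-SVP. At B3LYP/def2-SVP this step's barrier is 35.9 kcal/mol, at B3LYP-D3(BJ)/def2-SVP 29.0 kcal/mol: a move by -6.9 kcal/mol. In its class, 329 steps computed alike, the same change comes to -7.3 kcal/mol in the median and to between -9.0 kcal/mol and -4.6 kcal/mol in eight of ten: this step lies inside that span. A next step of this class computed alike: its barrier at B3LYP/def2-SVP plus the class's median, give or take 2.7 kcal/mol, is what to expect at B3LYP-D3(BJ)/def2-SVP: it held in eight of ten or more of these steps. On this step itself 35.9 kcal/mol with the median added gives 28.6 kcal/mol, 0.4 kcal/mol from the 29.0 kcal/mol at B3LYP-D3(BJ)/def2-SVP: within that allowance.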